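Start with what the drawing of `C[C@@H:5]1[CH2:7][C:2](=O)[N:8]1C` gives for certain. It is a four-membered ring bearing two methyl groups. Around the ring run C5, C7, C2 and N8. C5 carries a methyl group and one hydrogen, C7 is a methylene, C2 is a carbonyl carbon, and N8 carries the other methyl group. Two ring bonds break, C7-C2 and C5-N8. C7-C5 rises to a double bond in `C=CC`, and N8-C2 rises to a double bond in `CN=C=O`. The step drawn here, read from left to right, is a [2+2] cycloreversion of a beta-lactam to an alkene and an isocyanate.

This step has one saddle point, yet what has to be known before a barrier can be quoted for it? Which kind of energy is meant, and which level and medium? How far does the figure move when each of these changes?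

What follows is electronic energy at ωB97M-V/def2-TZVP on geometries from B3LYP-D3(BJ)/def2-SVP in the gas phase wherever nothing else is named, with each barrier counted from the reactant at its lowest located minimum. The calculation finds a barrier of 57.1 kcal/mol in electronic energy above the reactant at its lowest located minimum at ωB97M-V/def2-TZVP//B3LYP-D3(BJ)/def2-SVP in the gas phase.

What becomes of that figure once the vibrations are counted? With zero-point energy included, the step shows a barrier of 53.8 kcal/mol in electronic energy with zero-point energy above the reactant at its lowest located minimum at ωB97M-V/def2-TZVP//B3LYP-D3(BJ)/def2-SVP in the gas phase. And in enthalpy? Here the calculation arrives at a barrier of 54.3 kcal/mol in enthalpy above the reactant at its lowest located minimum at ωB97M-V/def2-TZVP//B3LYP-D3(BJ)/def2-SVP in the gas phase. For free energy with every vibration treated as harmonic, the answer is a barrier of 52.6 kcal/mol in free energy (harmonic, 1 atm) above the reactant at its lowest located minimum at ωB97M-V/def2-TZVP//B3LYP-D3(BJ)/def2-SVP in the gas phase.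

What about the soft vibrations? The treatment of low modes after Grimme places each vibration's entropy between that of a harmonic oscillator and that of a free rotor, closer to the rotor the softer the vibration, and keeps zero-point energy and enthalpy harmonic. With that treatment the step comes out at a barrier of 53.1 kcal/mol in free energy (low modes after Grimme, 1 atm) above the reactant at its lowest located minimum at ωB97M-V/def2-TZVP//B3LYP-D3(BJ)/def2-SVP in the gas phase.

And the standard state? Taken at the other standard state, the harmonic treatment yields a barrier of 52.6 kcal/mol in free energy (harmonic, 1 M) above the reactant at its lowest located minimum at ωB97M-V/def2-TZVP//B3LYP-D3(BJ)/def2-SVP in the gas phase, and the treatment after Grimme yields a barrier of 53.1 kcal/mol in free energy (low modes after Grimme, 1 M) above the reactant at its lowest located minimum at ωB97M-V/def2-TZVP//B3LYP-D3(BJ)/def2-SVP in the gas phase.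

Now keep the geometries and ask what other levels give. On the geometries optimised at B3LYP-D3(BJ)/def2-SVP, the saddle point's and those of the minima on both sides, the barrier in electronic energy above the reactant at its lowest located minimum in the gas phase comes to 55.0 kcal/mol at B3LYP-D3(BJ)/def2-SVP, 57.0 kcal/mol at M06-2X/def2-TZVP, 58.8 kcal/mol at ωB97X-D/6-311+G(d,p), 58.6 kcal/mol at ωB97X-D/def2-TZVP and 57.1 kcal/mol at ωB97M-V/def2-TZVP. Measured against the geometry's own level, going from B3LYP-D3(BJ)/def2-SVP to M06-2X/def2-TZVP//B3LYP-D3(BJ)/def2-SVP, in electronic energy in the gas phase, raises the barrier, counted from the reactant at its lowest located minimum, by 2.0 kcal/mol. In the same comparison, going from B3LYP-D3(BJ)/def2-SVP to ωB97X-D/def2-TZVP//B3LYP-D3(BJ)/def2-SVP, in electronic energy in the gas phase, raises the barrier, counted from the reactant at its lowest located minimum, by 3.7 kcal/mol. The remaining level gives this: going from B3LYP-D3(BJ)/def2-SVP to ωB97X-D/6-311+G(d,p)//B3LYP-D3(BJ)/def2-SVP, in electronic energy in the gas phase, raises the barrier, counted from the reactant at its lowest located minimum, by 3.8 kcal/mol.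

Last, what does a surrounding continuum do to the barrier? The calculation tests four continuum treatments. For the first pair, going from the gas phase to a conductor-like polarizable continuum model of toluene at B3LYP-D3(BJ)/def2-SVP, in electronic energy, moves the barrier, counted from the reactant at its lowest located minimum, by 0.2 kcal/mol, which counts as about the same, and going from the gas phase to the SMD (solvation model based on density) continuum model of toluene at B3LYP-D3(BJ)/def2-SVP, in electronic energy, moves the barrier, counted from the reactant at its lowest located minimum, by 0.5 kcal/mol, which counts as about the same. For the second pair, going from the gas phase to a conductor-like polarizable continuum model of acetonitrile at B3LYP-D3(BJ)/def2-SVP, in electronic energy, moves the barrier, counted from the reactant at its lowest located minimum, by 0.3 kcal/mol, which counts as about the same, and going from the gas phase to the SMD (solvation model based on density) continuum model of acetonitrile at B3LYP-D3(BJ)/def2-SVP, in electronic energy, moves the barrier, counted from the reactant at its lowest located minimum, by 0.1 kcal/mol, which counts as about the same.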